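What do people mean by "the barrier" of this step, when one saddle point can carry several numbers?

Let us begin with what is drawn, and then count carefully: `[CH:6]#[N+:8][S-:5].C[C:2](C)=[N:9]CC#N>>C[C:2]1(C)[CH:6]=[N:8][S:5][N:9]1CC#N`. In the left-hand partner, C6 carries one hydrogen and is joined by a triple bond to N8, which has a positive charge. S5 sits on N8 and has a negative charge. In the other partner, C2 carries two methyl groups and is joined by a double bond to N9. N9 carries a methylene group, and that methylene group carries a cyano group. Two bonds form, C6-C2 and S5-N9. C2-N9 drops to a single bond, and C6-N8 stands as a double bond in the product. The product contains a ring of five atoms.

The step drawn here, read from left to right, is a 1,3-dipolar cycloaddition of a nitrile sulfide to an imine. This way round is computed here as a rival to the other one; whether partners of these two kinds take it in an experiment is not said here.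

Now your question breaks into three smaller ones. How high is the saddle point? From which starting point is that height counted? What happens to the number when the level of theory changes, while the structures stay as they are?

Here is our convention: the level is ωB97M-V/def2-TZVP//B3LYP-D3(BJ)/def2-SVP in the gas phase and the energies are given in electronic energy, unless something else is named; a barrier is counted from the separated molecules. On that convention, the calculation gives this step a barrier of 17.8 kcal/mol in electronic energy above the separated molecules at ωB97M-V/def2-TZVP//B3LYP-D3(BJ)/def2-SVP in the gas phase.

That zero is one choice among those available. The two partners also form a complex, the minimum at the reactant end of the path, and that minimum is a starting point of its own. Counted from there, the same saddle point stands at a barrier of 25.0 kcal/mol in electronic energy above the complex of the two partners at ωB97M-V/def2-TZVP//B3LYP-D3(BJ)/def2-SVP in the gas phase. How far apart do the two zeros lie? Counted from the complex of the two partners the barrier in electronic energy at B3LYP-D3(BJ)/def2-SVP in the gas phase is 8.8 kcal/mol higher than counted from the separated molecules. Keep basis-set superposition in mind: with a double-zeta basis, partners that sit close use each other's basis functions, so the complex and the saddle point both come out a few kcal/mol too low relative to the separated molecules.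

So much for the starting point. Now hold the structures still and change the level alone. On the geometries optimised at B3LYP-D3(BJ)/def2-SVP, the saddle point's and those of the minima on both sides, the barrier in electronic energy above the separated molecules in the gas phase comes to 11.4 kcal/mol at B3LYP-D3(BJ)/def2-SVP, 11.9 kcal/mol at B3LYP-D3(BJ)/6-31G(d), 16.4 kcal/mol at M06-2X/6-31G(d), 13.6 kcal/mol at PBE0-D3(BJ)/def2-TZVP and 17.8 kcal/mol at ωB97M-V/def2-TZVP.

Each of these can be set against the level of the geometry, one comparison at a time. In the opening comparison, in electronic energy in the gas phase, the change from B3LYP-D3(BJ)/def2-SVP to B3LYP-D3(BJ)/6-31G(d)//B3LYP-D3(BJ)/def2-SVP moves the barrier, counted from the separated molecules, by 0.5 kcal/mol, which counts as about the same. In the next, in electronic energy in the gas phase, the change from B3LYP-D3(BJ)/def2-SVP to M06-2X/6-31G(d)//B3LYP-D3(BJ)/def2-SVP raises the barrier, counted from the separated molecules, by 5.0 kcal/mol. In the remaining one, in electronic energy in the gas phase, the change from B3LYP-D3(BJ)/def2-SVP to PBE0-D3(BJ)/def2-TZVP//B3LYP-D3(BJ)/def2-SVP raises the barrier, counted from the separated molecules, by 2.2 kcal/mol.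

So when you quote the barrier, name its zero and its level along with it. What remains is where the step leads, from the complex to the ring.

The step shows a reaction energy in electronic energy between the minima at the two ends of the path at B3LYP-D3(BJ)/def2-SVP in the gas phase that comes to -19.4 kcal/mol.

The calculation gives a reaction energy in electronic energy between the minima at the two ends of the path at ωB97M-V/def2-TZVP//B3LYP-D3(BJ)/def2-SVP in the gas phase that comes to -28.8 kcal/mol.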